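`C1CN([C:8](=O)[C@H:7]2[C@H:3]([CH2:6][CH2:1][CH2:4][CH2:2]2)[c:5]2n[nH]nn2)[C@@H](c2c1cccc2)CN1C(c2c(C1=O)cccc2)=O`

Four ring systems to keep straight: a phthalimide, a tetrahydroisoquinoline, a cyclohexane and a tetrazole. The phthalimide nitrogen reaches through a methylene to the ring carbon beside the tetrahydroisoquinoline nitrogen, and that nitrogen carries the amide carbonyl C8, which sits on C7 of the cyclohexane. C3, bonded to C7, holds the tetrazole through C5. Here's the drawing: `C1CN([C:8](=O)[C@H:7]2[C@H:3]([CH2:6][CH2:1][CH2:4][CH2:2]2)[c:5]2n[nH]nn2)[C@@H](c2c1cccc2)CN1C(c2c(C1=O)cccc2)=O` The moving part is the cyclohexane, C7-C2-C4-C1-C6-C3. What happens here is a cyclohexane ring leaving its chair. In the chair, C8 on C7 is axial and C5 on C3 is equatorial. The origin of the coordinates and energies is OrbMol v2, which is a neural network potential.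

The forecaster began from the bare cyclohexane ring, where leaving a chair for a twist-boat costs a fair climb to a half-chair-like crest and ends some way above the start, and then adjusted for the substituents. The neighbouring cis groups looked like strain already present at the start, with the axial carbonyl touching ring hydrogens and sitting gauche to the flat tetrazole, so part of the distortion seemed pre-paid. Twisting could swing C8 toward a pseudo-equatorial spot and open the dihedral between C8 and C5, which promised a cheaper end point than in the parent ring. The crest seemed likely to fall less, as flattening around C7 and C3 eclipses the groups, though the ring could put its flattening on the far side through C4, C1 and C6. The tetrazole hydrogen sat on a nitrogen remote from C5, leaving no hydrogen bond to the carbonyl oxygen to lose, and the tetrahydroisoquinoline and phthalimide end beyond the amide promised only minor dispersion changes. The forecaster settled on a barrier a little under the parent value and a moderately reduced endothermicity.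

On to the calculation. The potential approximates ωB97M-V with def2-TZVPD. The ring starts as a chair and ends as a twist-boat. Gas-phase electronic energy is meant, counted from the starting form. The ring crosses a 9.7 kcal/mol barrier. The barrier comes from a single initial conformer. For the barrier the forecast was 9.5 kcal/mol, 0.2 kcal/mol too low. The step ends 7.1 kcal/mol above its start, and the twist-boat faces a return barrier of 2.6 kcal/mol. For the end minus the start the guess was 4.2 kcal/mol, 2.9 kcal/mol too low. At the saddle point the ring's puckering amplitude comes to 0.57 Å; it is 0.56 Å in the chair and 0.74 Å in the twist-boat. A chair with an axial group need not be the lower of the ring's two chairs. The opposite chair lies beyond this step and was not computed.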